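`CC(C)(C)[S:8][O:1][CH2:3][C:7]#[C:6]c1ccco1`

Let us begin with what is on the board. S8 carries a tert-butyl group and is bonded to O1. O1 is bonded to the methylene carbon C3, C3 is joined to the alkyne carbon C7, and the other alkyne carbon, C6, carries a furan ring. We write the change as `CC(C)(C)[S:8][O:1][CH2:3][C:7]#[C:6]c1ccco1>>CC(C)(C)[S@@:8](=[O:1])[C:6](c1ccco1)=[C:7]=[CH2:3]`. On the right, S8 is bonded to C6 and double-bonded to O1, and C3 is the methylene end of an allene. The C6-S8 bond forms and the C3-O1 bond breaks. The C7-C3 bond rises to a double bond, and the O1-S8 bond rises to a double bond as well. C6-C7 is drawn triple on the left and double on the right. The reacting atoms S8, O1, C3, C7 and C6 form a ring of five atoms at the transition state. The step drawn here, read from left to right, is a [2,3]-sigmatropic rearrangement of a propargylic sulfenate to an allenyl sulfoxide.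

What should the energy do? The forecaster reasoned that a weak sulfur-oxygen single bond would become a strong, polarized sulfur-oxygen double bond. It reasoned that trading an alkyne for an allene should cost some energy, and that the sulfur-oxygen gain should outweigh that cost. The step should then run strongly downhill. The forecaster expected the furan ring on C6 to stabilise the product further and to lower the barrier too. It thought that the linear alkyne should place C6 well for overlap with sulfur, and that this should ease the barrier as well.

Now we want a number for the climb. Here the level is ωB97M-V/def2-TZVP//B3LYP-D3(BJ)/def2-SVP in the gas phase, energies are told in electronic energy and a barrier is measured from the minimum at the reactant end of the path, save where something else is named. For this climb, the calculation gives a 21.1 kcal/mol barrier in electronic energy above the minimum at the reactant end of the path at ωB97M-V/def2-TZVP//B3LYP-D3(BJ)/def2-SVP in the gas phase. The blind forecast of 17.0 kcal/mol for the barrier in electronic energy above the minimum at the reactant end of the path at ωB97M-V/def2-TZVP//B3LYP-D3(BJ)/def2-SVP in the gas phase proved 4.1 kcal/mol too low.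

Let us hold the structures fixed and change only the method. The saddle point stays where it is, and so do the minima on both sides. Level after level on the same structures (the saddle point and the minima on both sides, from B3LYP-D3(BJ)/def2-SVP), the barrier in electronic energy above the minimum at the reactant end of the path in the gas phase reads 19.9 kcal/mol at B3LYP-D3(BJ)/def2-SVP, 15.1 kcal/mol at B3LYP-D3(BJ)/def2-TZVP, 22.9 kcal/mol at M06-2X/def2-TZVP, 26.3 kcal/mol at ωB97X-D/def2-SVP and 21.1 kcal/mol at ωB97M-V/def2-TZVP. We write the shifts beside those entries one at a time. On the board, going from B3LYP-D3(BJ)/def2-SVP to B3LYP-D3(BJ)/def2-TZVP//B3LYP-D3(BJ)/def2-SVP, in electronic energy in the gas phase, lowers the barrier, counted from the minimum at the reactant end of the path, by 4.8 kcal/mol. Next to that, going from B3LYP-D3(BJ)/def2-SVP to M06-2X/def2-TZVP//B3LYP-D3(BJ)/def2-SVP, in electronic energy in the gas phase, raises the barrier, counted from the minimum at the reactant end of the path, by 3.0 kcal/mol. And on the same structures once more, going from B3LYP-D3(BJ)/def2-SVP to ωB97X-D/def2-SVP//B3LYP-D3(BJ)/def2-SVP, in electronic energy in the gas phase, raises the barrier, counted from the minimum at the reactant end of the path, by 6.4 kcal/mol.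

We turn now to where the step leads. The two minima carry a reaction energy of 4.8 kcal/mol in electronic energy between the minima at the two ends of the path at B3LYP-D3(BJ)/def2-SVP in the gas phase. The step ends on a reaction energy of -3.2 kcal/mol in electronic energy between the minima at the two ends of the path at ωB97M-V/def2-TZVP//B3LYP-D3(BJ)/def2-SVP in the gas phase. The blind forecast of -24.0 kcal/mol for the reaction energy in electronic energy between the minima at the two ends of the path at ωB97M-V/def2-TZVP//B3LYP-D3(BJ)/def2-SVP in the gas phase proved 20.8 kcal/mol too low.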